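We have two bonds to make and two to break, so let us put the step on the board: `C[CH2:7][OH:3].FC(F)C[CH:4]=[O:6]>>C[CH:7]=[O:3].FC(F)C[CH2:4][OH:6]`. H7-C7 and O3-H3 break, while H7-C4 and H3-O6 form. C7-O3 rises to a double bond and C4-O6 drops to a single bond. Reading the structures, `C[CH2:7][OH:3]` gives up H7 from C7 and H3 from O3, and `[O:6]=[CH:4]CC(F)F` takes the former H7 on C4 and the former H3 on O6, which leaves `C[CH:7]=[O:3]` and `[OH:6][CH2:4]CC(F)F`. C7 carries a methyl group, and C4 is joined through a methylene carbon to the carbon with the two fluorines.

As drawn, from left to right, this step is an uncatalysed transfer of two hydrogens from an alcohol to a carbonyl group.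

So what do we mean when we say "the barrier" of this step? How high is it? How does the number move when we change the kind of energy we count, the level of theory that evaluates it, and the medium around the molecules?

Before any number, we need a convention: energies are given in electronic energy at ωB97M-V/def2-TZVP//B3LYP-D3(BJ)/def2-SVP in the gas phase and a barrier is counted from the separated molecules, unless something else is named. We start from the bare electronic energy, where the calculation gives a barrier of 26.2 kcal/mol in electronic energy above the separated molecules at ωB97M-V/def2-TZVP//B3LYP-D3(BJ)/def2-SVP in the gas phase.

Now we go through the kinds of energy, one at a time. With the zero-point term included, we reach a barrier of 23.8 kcal/mol in electronic energy with zero-point energy above the separated molecules at ωB97M-V/def2-TZVP//B3LYP-D3(BJ)/def2-SVP in the gas phase. Enthalpy brings us to a barrier of 22.9 kcal/mol in enthalpy above the separated molecules at ωB97M-V/def2-TZVP//B3LYP-D3(BJ)/def2-SVP in the gas phase. For free energy, the harmonic treatment comes out at a barrier of 36.1 kcal/mol in free energy (harmonic, 1 atm) above the separated molecules at ωB97M-V/def2-TZVP//B3LYP-D3(BJ)/def2-SVP in the gas phase. The treatment of the low modes is our next choice, and with it we find a barrier of 36.7 kcal/mol in free energy (low modes after Grimme, 1 atm) above the separated molecules at ωB97M-V/def2-TZVP//B3LYP-D3(BJ)/def2-SVP in the gas phase.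

The standard state is the remaining choice. For a dissolved species the standard state of a free energy is a fixed reference concentration, where a gas takes a fixed reference pressure. On that footing the harmonic treatment stands at a barrier of 34.2 kcal/mol in free energy (harmonic, 1 M) above the separated molecules at ωB97M-V/def2-TZVP//B3LYP-D3(BJ)/def2-SVP in the gas phase. Our last free energy is a barrier of 34.8 kcal/mol in free energy (low modes after Grimme, 1 M) above the separated molecules at ωB97M-V/def2-TZVP//B3LYP-D3(BJ)/def2-SVP in the gas phase.

Now we keep the geometries and change only the level. On the geometries optimised at B3LYP-D3(BJ)/def2-SVP, the saddle point's and those of the minima on both sides, the barrier in electronic energy above the separated molecules in the gas phase comes to 16.7 kcal/mol at B3LYP-D3(BJ)/def2-SVP, 24.5 kcal/mol at B3LYP/6-31G(d), 22.4 kcal/mol at B3LYP-D3(BJ)/def2-TZVP and 26.2 kcal/mol at ωB97M-V/def2-TZVP. Each of these can be held against the level that produced the geometries. For the first comparison, set against B3LYP-D3(BJ)/def2-SVP, B3LYP/6-31G(d)//B3LYP-D3(BJ)/def2-SVP raises the barrier, counted from the separated molecules, by 7.8 kcal/mol; both barriers are in electronic energy in the gas phase. For the second, set against B3LYP-D3(BJ)/def2-SVP, B3LYP-D3(BJ)/def2-TZVP//B3LYP-D3(BJ)/def2-SVP raises the barrier, counted from the separated molecules, by 5.7 kcal/mol; both barriers are in electronic energy in the gas phase.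

What happens once a continuum surrounds the molecules? We take the models one after the other. For the first of our media, at B3LYP-D3(BJ)/def2-SVP, in electronic energy, a conductor-like polarizable continuum model of acetonitrile in place of the gas phase raises the barrier, counted from the separated molecules, by 2.9 kcal/mol. In its second model, at B3LYP-D3(BJ)/def2-SVP, in electronic energy, the SMD (solvation model based on density) continuum model of acetonitrile in place of the gas phase raises the barrier, counted from the separated molecules, by 2.1 kcal/mol. Turning to the other medium, at B3LYP-D3(BJ)/def2-SVP, in electronic energy, a conductor-like polarizable continuum model of toluene in place of the gas phase raises the barrier, counted from the separated molecules, by 1.7 kcal/mol. In its second model, at B3LYP-D3(BJ)/def2-SVP, in electronic energy, the SMD (solvation model based on density) continuum model of toluene in place of the gas phase moves the barrier, counted from the separated molecules, by 1.0 kcal/mol: the two values count as about the same.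

Where does the step lead? The path shows a reaction energy that comes to -3.8 kcal/mol in electronic energy between the minima at the two ends of the path at B3LYP-D3(BJ)/def2-SVP in the gas phase. The step shows a reaction energy that comes to -4.4 kcal/mol in electronic energy between the minima at the two ends of the path at ωB97M-V/def2-TZVP//B3LYP-D3(BJ)/def2-SVP in the gas phase.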